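`C1CC([C:6]2([N+:7](=[O:3])[O-:4])CC[CH2:9]2)C1`

The nitro group sits through N7 on C6, a carbon of a four-membered ring that also carries a cyclobutyl group; next to C6 in that ring stands C9, a methylene carbon that holds H9. As drawn, the step is `C1CC([C:6]2([N+:7](=[O:3])[O-:4])CC[CH2:9]2)C1>>[O:3]=[N:7][OH:4].C1CC([C:6]2=[CH:9]CC2)C1`. The step drawn here, read from left to right, is a five-centre loss of nitrous acid from a nitroalkane. Reading the two sides atom by atom, H9 leaves C9 and ends on O4, an oxygen of the nitro group. So H9-C9 breaks, H9-O4 forms and C6-N7 breaks, which makes two bonds lost and one gained. In the four-membered ring, C9-C6 rises to a double bond. The products are `O=NO` and `[CH:9]1=[C:6](C2CCC2)CC1`, the second still carrying the cyclobutyl group on C6.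

The saddle point and the minima on both sides were optimised at B3LYP-D3(BJ)/def2-SVP in the gas phase, and every other level named below is a single point on those geometries. How high is the barrier for this hydrogen transfer and loss of the nitrogen fragment? What separates the two sides in energy? And how far do these two numbers differ from level to level?

Here the level is B3LYP-D3(BJ)/def2-SVP in the gas phase, energies are told in electronic energy and a barrier is measured from the reactant at its lowest located minimum, save where something else is named. For the nitro compound the calculation gives a 46.9 kcal/mol barrier at B3LYP-D3(BJ)/def2-SVP in the gas phase, in electronic energy, above the reactant at its lowest located minimum. Between the two sides of the step stands a 32.1 kcal/mol reaction energy at B3LYP-D3(BJ)/def2-SVP in the gas phase, in electronic energy, between the separate, relaxed molecules of the two sides.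

What of B3LYP/6-31G(d)? This single point yields a 47.1 kcal/mol barrier at B3LYP/6-31G(d)//B3LYP-D3(BJ)/def2-SVP in the gas phase, in electronic energy, above the reactant at its lowest located minimum. The two sides are then separated by a 25.3 kcal/mol reaction energy at B3LYP/6-31G(d)//B3LYP-D3(BJ)/def2-SVP in the gas phase, in electronic energy, between the separate, relaxed molecules of the two sides. From B3LYP-D3(BJ)/def2-SVP to B3LYP/6-31G(d)//B3LYP-D3(BJ)/def2-SVP the barrier, counted from the reactant at its lowest located minimum, moves by 0.2 kcal/mol: the two values count as about the same; both barriers are in electronic energy in the gas phase.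

The next level to ask is PBE0-D3(BJ)/def2-SVP. Its value for the step is a 49.8 kcal/mol barrier at PBE0-D3(BJ)/def2-SVP//B3LYP-D3(BJ)/def2-SVP in the gas phase, in electronic energy, above the reactant at its lowest located minimum. For the two sides it has a 36.6 kcal/mol reaction energy at PBE0-D3(BJ)/def2-SVP//B3LYP-D3(BJ)/def2-SVP in the gas phase, in electronic energy, between the separate, relaxed molecules of the two sides. From B3LYP-D3(BJ)/def2-SVP to PBE0-D3(BJ)/def2-SVP//B3LYP-D3(BJ)/def2-SVP the barrier, counted from the reactant at its lowest located minimum, rises by 2.9 kcal/mol; both barriers are in electronic energy in the gas phase.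

Two levels remain, and M06-2X/6-311+G(d,p) comes first. Here the step has a 50.6 kcal/mol barrier at M06-2X/6-311+G(d,p)//B3LYP-D3(BJ)/def2-SVP in the gas phase, in electronic energy, above the reactant at its lowest located minimum. The two sides stand apart by a 29.0 kcal/mol reaction energy at M06-2X/6-311+G(d,p)//B3LYP-D3(BJ)/def2-SVP in the gas phase, in electronic energy, between the separate, relaxed molecules of the two sides. From B3LYP-D3(BJ)/def2-SVP to M06-2X/6-311+G(d,p)//B3LYP-D3(BJ)/def2-SVP the barrier, counted from the reactant at its lowest located minimum, rises by 3.7 kcal/mol; both barriers are in electronic energy in the gas phase.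

The last single point gives the step a 49.8 kcal/mol barrier at ωB97X-D/6-311+G(d,p)//B3LYP-D3(BJ)/def2-SVP in the gas phase, in electronic energy, above the reactant at its lowest located minimum. The products and the reactant are separated by a 30.6 kcal/mol reaction energy at ωB97X-D/6-311+G(d,p)//B3LYP-D3(BJ)/def2-SVP in the gas phase, in electronic energy, between the separate, relaxed molecules of the two sides. From B3LYP-D3(BJ)/def2-SVP to ωB97X-D/6-311+G(d,p)//B3LYP-D3(BJ)/def2-SVP the barrier, counted from the reactant at its lowest located minimum, rises by 2.9 kcal/mol; both barriers are in electronic energy in the gas phase.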